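In `C[S@@+:2]([CH2-:9])[CH2:3][CH2:5]c1ccc(C(F)(F)F)cc1>>C[S:2][CH3:9].FC(F)(F)c1ccc([CH:5]=[CH2:3])cc1` the bonds to make and break are these: H5-C9 forms, H5-C5 breaks and C3-S2 breaks. As drawn, from left to right, this step is an alpha',beta elimination of a free sulfonium ylide over five centres, the ylide carbon taking the beta hydrogen, giving an alkene and a sulfide.

The left side is a single molecule, a sulfonium ylide. Its sulfur, S2, carries the formal positive charge and three carbon groups: a methyl group, the methylene carbon C9 and the methylene carbon C3. S2 is drawn with a defined configuration. C9 carries the formal negative charge and has two hydrogens of its own. C3 is bonded to C5, a second methylene carbon of the chain, and H5 is one of the two hydrogens on C5. C5 is also bonded to a benzene ring, which has a trifluoromethyl group para to C5.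

The right side is two neutral molecules. One is dimethyl sulfide. H5 passes from C5 to C9, and C9 becomes a methyl group on S2. Neither S2 nor C9 carries a formal charge here. The two methyl groups on S2 are alike, and the sulfide has no stereocentre. The other molecule is the alkene, a styrene with the trifluoromethyl group para to the vinyl group. C5-C3 rises to a double bond. In this alkene C5 has one hydrogen and the benzene ring, and C3 is a terminal methylene carbon with two hydrogens.

The comparison is of electronic energies in the gas phase; one set of geometries, optimised at B3LYP-D3(BJ)/def2-SVP, serves both levels; each reaction energy is taken between the separate, relaxed molecules of the two sides. At B3LYP-D3(BJ)/def2-SVP this step's reaction energy is -32.5 kcal/mol; at ωB97M-V/def2-TZVP it is -28.1 kcal/mol, a shift of +4.4 kcal/mol. Within the class, over 50 counted steps, the median shift is +3.0 kcal/mol, with eight of ten between +0.4 kcal/mol and +4.4 kcal/mol; this step, one of those counted, lies at the upper end of that span. For a further step of this class, the estimate of the reaction energy at ωB97M-V/def2-TZVP is the value at B3LYP-D3(BJ)/def2-SVP plus 3.0 kcal/mol, give or take 2.6 kcal/mol (how far the span above reaches from its median); such a margin covers the move from one level to the other and says nothing of the error left at the second. Applied to this step, the rule turns -32.5 kcal/mol into -29.5 kcal/mol (plus 3.0 kcal/mol), against -28.1 kcal/mol at ωB97M-V/def2-TZVP; the difference, 1.4 kcal/mol, is inside the margin.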